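Start with the step as drawn: `F[C@H:7]([CH2:2][CH:8]=[CH2:1])[C:5](c1ccccc1)=[CH2:4]>>F/[CH:7]=[C:5](\c1ccccc1)[CH2:4][CH2:1][CH:8]=[CH2:2]`. What sits on the reacting atoms? C7 carries the fluorine atom and a hydrogen, C5 next to it carries the phenyl group, and C1 and C4 are methylene ends. Now read the changes off the drawing: C1-C4 forms and C2-C7 breaks. C8-C2 and C7-C5 each rise to a double bond, while C1-C8 and C5-C4 each drop to a single bond. At the saddle point the six reacting atoms lie in a boat.

The step drawn here, read from left to right, is a Cope rearrangement.

What would you forecast from these structures alone? The forecaster judged the boat to be a demanding geometry because its two allyl halves would lie eclipsed. The forecaster reasoned that a conjugating phenyl group on C5, a central carbon, should stabilise the transition state and lower the barrier. The fluorine on C7 should have only a modest effect, because it would slightly weaken the breaking bond and give little delocalization help. The forecaster expected a downhill step overall. A more substituted double bond beside the phenyl group should favour the product, while moving fluorine onto a doubly bonded carbon should cost a little.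

So how high is the climb? Fix the convention first: the level is ωB97M-V/def2-TZVP//B3LYP-D3(BJ)/def2-SVP in the gas phase, the energies are given in electronic energy and a barrier is counted from the reactant at its lowest located minimum, unless something else is named. The calculation finds a barrier of 47.4 kcal/mol in electronic energy above the reactant at its lowest located minimum at ωB97M-V/def2-TZVP//B3LYP-D3(BJ)/def2-SVP in the gas phase. The blind forecast of 32.0 kcal/mol for the barrier in electronic energy above the reactant at its lowest located minimum at ωB97M-V/def2-TZVP//B3LYP-D3(BJ)/def2-SVP in the gas phase turned out 15.4 kcal/mol too low.

Now change the kind of energy, one term at a time. With zero-point energy included, you reach a barrier of 46.4 kcal/mol in electronic energy with zero-point energy above the reactant at its lowest located minimum at ωB97M-V/def2-TZVP//B3LYP-D3(BJ)/def2-SVP in the gas phase. Pass to enthalpy and you have a barrier of 45.8 kcal/mol in enthalpy above the reactant at its lowest located minimum at ωB97M-V/def2-TZVP//B3LYP-D3(BJ)/def2-SVP in the gas phase. Free energy brings a barrier of 47.9 kcal/mol in free energy (harmonic, 1 atm) above the reactant at its lowest located minimum at ωB97M-V/def2-TZVP//B3LYP-D3(BJ)/def2-SVP in the gas phase. What about the standard state? Switching it gives a barrier of 47.9 kcal/mol in free energy (harmonic, 1 M) above the reactant at its lowest located minimum at ωB97M-V/def2-TZVP//B3LYP-D3(BJ)/def2-SVP in the gas phase.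

The treatment of low modes after Grimme places each vibration's entropy between that of a harmonic oscillator and that of a free rotor, closer to the rotor the softer the vibration, while zero-point energy and enthalpy stay harmonic. Applied here, it yields a barrier of 47.3 kcal/mol in free energy (low modes after Grimme, 1 atm) above the reactant at its lowest located minimum at ωB97M-V/def2-TZVP//B3LYP-D3(BJ)/def2-SVP in the gas phase. At the other standard state you read a barrier of 47.3 kcal/mol in free energy (low modes after Grimme, 1 M) above the reactant at its lowest located minimum at ωB97M-V/def2-TZVP//B3LYP-D3(BJ)/def2-SVP in the gas phase.

And if you keep the geometries and change the level? On the geometries optimised at B3LYP-D3(BJ)/def2-SVP, the saddle point's and those of the minima on both sides, the barrier in electronic energy above the reactant at its lowest located minimum in the gas phase comes to 39.8 kcal/mol at B3LYP-D3(BJ)/def2-SVP, 44.9 kcal/mol at M06-2X/6-311+G(d,p), 47.1 kcal/mol at ωB97X-D/def2-TZVP and 47.4 kcal/mol at ωB97M-V/def2-TZVP. With B3LYP-D3(BJ)/def2-SVP as the reference, M06-2X/6-311+G(d,p)//B3LYP-D3(BJ)/def2-SVP gives a barrier, counted from the reactant at its lowest located minimum, that is 5.1 kcal/mol higher, in electronic energy in the gas phase. With B3LYP-D3(BJ)/def2-SVP as the reference, ωB97X-D/def2-TZVP//B3LYP-D3(BJ)/def2-SVP gives a barrier, counted from the reactant at its lowest located minimum, that is 7.3 kcal/mol higher, in electronic energy in the gas phase.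

Where does the step lead? You land on a reaction energy that comes to -1.4 kcal/mol in electronic energy between the minima at the two ends of the path at ωB97M-V/def2-TZVP//B3LYP-D3(BJ)/def2-SVP in the gas phase. Next stands a reaction energy that comes to -2.5 kcal/mol in electronic energy between the minima at the two ends of the path at B3LYP-D3(BJ)/def2-SVP in the gas phase. Then comes a reaction energy that comes to 2.1 kcal/mol in electronic energy between the reactant and the product, each at its lowest located minimum at ωB97M-V/def2-TZVP//B3LYP-D3(BJ)/def2-SVP in the gas phase. The blind forecast of -4.0 kcal/mol for the reaction energy in electronic energy between the reactant and the product, each at its lowest located minimum at ωB97M-V/def2-TZVP//B3LYP-D3(BJ)/def2-SVP in the gas phase turned out 6.1 kcal/mol too low.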